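`C[C@:9]1(C2OCCO2)[CH2:7][C:4](=O)[O:8]1`

On C9 of `C[C@:9]1(C2OCCO2)[CH2:7][C:4](=O)[O:8]1` sit a methyl group and a dioxolane ring, which is attached through the carbon that lies between its two oxygens. The remaining two bonds of C9 run to C7 and to O8, and with four different neighbours C9 is drawn as a stereocentre. C7, next to it, is a methylene carbon: it bears two hydrogens and no substituent, and it links C9 to C4. C4 is a carbonyl carbon, with a doubly bonded oxygen outside the ring and a single bond to O8. Going round, the ring atoms are C9, C7, C4 and O8, and the sequence returns from O8 to C9. The reactant is therefore a cyclic ester with a ring of four atoms. Its second ring, the dioxolane, has five atoms, three carbons and two oxygens. The carbon of that ring which is bonded to C9 carries one hydrogen, and neither oxygen of the dioxolane is bonded to a reacting atom.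

In this step C7-C4 breaks, C9-O8 breaks, C7-C9 rises to a double bond and O8-C4 rises to a double bond. The ring of the cyclic ester is opened at two places, and the one molecule parts into two, with no other partner involved. One product is the alkene `[CH2:7]=[C:9](C)C1OCCO1`, which has its methylene end at C7. C9 keeps both its methyl group and its dioxolane ring, so these two groups stand on the inner alkene carbon. The dioxolane ring comes through with its atoms and bonds unchanged as drawn. The stereocentre drawn at C9 is gone in the alkene. The other product is carbon dioxide, `O=[C:4]=[O:8]`, which holds C4, O8 and the former carbonyl oxygen.

For this reaction's class there is a card, counted over 30 reactions that we computed ourselves; as drawn, each is a loss of carbon dioxide from a beta-lactone ([2+2] cycloreversion to an alkene), and each has a path that joins its two ends; all of them start from a 4,4-disubstituted beta-lactone, and vary in the group on the ring carbon of the beta-lactone that bears the ring oxygen and a methyl group. A barrier counts from the minimum at the reactant end of the path; all energies are electronic, at ωB97M-V/def2-TZVP//B3LYP-D3(BJ)/def2-SVP in the gas phase. From 36.6 kcal/mol to 41.0 kcal/mol run the middle eight tenths of the card's barriers; the median of all is 38.9 kcal/mol. Tried on its own members, each left out in turn, the median of the others misses the calculated barrier by 1.5 kcal/mol on the mean; 70% of these estimates lie within two kcal/mol. Made without this reaction, the estimate is 38.9 kcal/mol. Computed for this reaction itself, the barrier is 40.1 kcal/mol. Against the card's middle eight tenths this barrier lies inside the span. The estimate is 1.2 kcal/mol too low; this miss is about as large as the card's mean error, 1.5 kcal/mol. At the saddle point, C7-C4 measures 1.69 Å to 1.76 Å in eight of ten of the card's reactions, 1.73 Å by the card's estimate and 1.76 Å in the calculation; C9-O8 measures 2.18 Å to 2.29 Å in eight of ten of the card's reactions, 2.23 Å by the card's estimate and 2.21 Å in the calculation. By how far its bonds have changed, this is a late transition state.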